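`C=CC[N:4]=[N+:3]=[N-:5].c1cc([C:9]#[CH:6])co1`

The ring in which the bonds change holds five atoms, N4, N3 and N5 of the azide and C9 and C6 of the alkyne, in the reaction `C=CC[N:4]=[N+:3]=[N-:5].c1cc([C:9]#[CH:6])co1>>C=CC[n:4]1[n:3][n:5][cH:6][c:9]1-c1ccoc1`. The step drawn here, read from left to right, is a 1,3-dipolar cycloaddition of an azide to an alkyne. In the azide `C=CC[N:4]=[N+:3]=[N-:5]`, the three nitrogens form a chain: N4 carries the allyl group, N3 in the middle carries the formal positive charge, and N5 at the end carries the formal negative charge. In the alkyne `c1cc([C:9]#[CH:6])co1`, C9 bears the furan ring and C6 is the terminal carbon, with its hydrogen. Two bonds form, N4-C9 and N5-C6, and they close the ring. In the product `C=CC[n:4]1[n:3][n:5][cH:6][c:9]1-c1ccoc1`, the ring atoms are linked in the sequence N4, N3, N5, C6, C9, so the furan ring on C9 and the allyl group on N4 stand on adjacent ring atoms. C9-C6 is drawn as a triple bond on the left and as a ring bond on the right. The carbon-carbon double bond of the allyl group and the furan ring are drawn alike on both sides. What stands open is the height of the barrier, the place of the transition state on the path, and how far the forming bonds have come there.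

Unless the sentence names something else, read every energy as electronic energy at B3LYP-D3(BJ)/def2-SVP in the gas phase and every barrier as measured from the complex of the two partners. The charges are IAO charges and the bond orders are of Wiberg's kind, in the IAO basis. Along the path, the atoms to watch are N4 with C9 and N5 with C6, the pairs of the two forming bonds. The point at 3% of the stretch of the path in which the bonds change has an electronic energy at B3LYP-D3(BJ)/def2-SVP in the gas phase of 12.8 kcal/mol above the complex of the two partners, with 2.47 Å for N4-C9 (bond order 0.07), 2.45 Å for N5-C6 (0.09). Where does the transition state lie? The transition state lies at 29% of the stretch of the path in which the bonds change. How high is the barrier to that point? The calculation gives a barrier of 19.0 kcal/mol at B3LYP-D3(BJ)/def2-SVP in the gas phase, in electronic energy, above the complex of the two partners. Beside it stands a barrier of 22.9 kcal/mol at ωB97M-V/def2-TZVP//B3LYP-D3(BJ)/def2-SVP in the gas phase, in electronic energy, above the complex of the two partners. How far have the two forming bonds come at the transition state? At the transition state the two forming bonds stand, on average, at 22% of their change in bond order; under 40% counts as early and over 60% as late, so it is early; the per cent of the stretch measures something else, the place on the way. Along the path the bonds change in one stage. Beyond the transition state, the bonds to read are again N4-C9 and N5-C6. The point at 76% of the stretch of the path in which the bonds change has an electronic energy at B3LYP-D3(BJ)/def2-SVP in the gas phase of 22.3 kcal/mol below the complex of the two partners, with 1.76 Å for N4-C9 (bond order 0.85), 1.56 Å for N5-C6 (1.06). From the point at 76% of that stretch the energy has 45.3 kcal/mol yet to fall to the minimum at the product end of the path. The step has a -67.6 kcal/mol reaction energy at B3LYP-D3(BJ)/def2-SVP in the gas phase, in electronic energy, between the minima at the two ends of the path.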